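`Brc1ccc([CH2:3][OH:8])cc1.C[C:7](C(F)(F)F)=[O:4]>>Brc1ccc([CH:3]=[O:8])cc1.C[C@@H:7](C(F)(F)F)[OH:4]`

`C1CC1[CH2:3][OH:8].C[C:7](C(F)(F)F)=[O:4]>>C1CC1[CH:3]=[O:8].C[C@H:7](C(F)(F)F)[OH:4]`

Each of the two reactions drawn here, read from left to right, is an uncatalysed transfer of two hydrogens from an alcohol to a carbonyl group.

The single change between the two structures is the group on C3: a six-membered aromatic ring with a bromine atom para to the ring carbon bearing C3 in the 4-bromophenyl member, and a three-membered carbocycle in the cyclopropyl member. In each member, C3 is a methylene carbon bonded to that group, to H3 and to the hydroxyl oxygen O8, which makes the alcohol a primary one. The second reactant is the same ketone in both members: its carbonyl carbon C7 carries a methyl group and a trifluoromethyl group and is double-bonded to O4.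

Two bonds form and two break, alike in both members. H3-C3 breaks and H3-C7 forms, which carries H3 from C3 to C7. O8-H8 breaks and H8-O4 forms, which carries H8 from O8 to O4. C3-O8 rises to a double bond, and C7-O4 drops to a single bond. The changed group is thus attached directly to C3, an atom that loses its bond to H3, while the bond joining the group to C3 is drawn alike on both sides. Each member gives an aldehyde, with C3 as its carbonyl carbon and O8 as its carbonyl oxygen, and the group still in place on C3. The second product of each member is a secondary alcohol, in which C7 carries the former H3, O4, the methyl group and the trifluoromethyl group.

Two barriers that lie 1.0 kcal/mol or less apart count as too close to call; one set of geometries, from B3LYP-D3(BJ)/def2-SVP, serves both kinds of energy, and the harmonic frequencies come from there too; the numbers compared are barriers at B3LYP-D3(BJ)/def2-SVP in the gas phase; either member's barrier starts from the separated molecules; 298.15 K and 1 atm, ideal gas, are the conditions of the free energies; two freely moving molecules have become one body at the saddle point, which trades translation and rotation for vibration, and the free energy counts this trade where the electronic energy does not.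

In electronic energy, the 4-bromophenyl member has a barrier of 14.3 kcal/mol and the cyclopropyl member one of 15.7 kcal/mol; between the two lies a gap of 1.4 kcal/mol, the 4-bromophenyl member being the lower.

In free energy the calculation gives 24.8 kcal/mol for the 4-bromophenyl member and 26.1 kcal/mol for the cyclopropyl member; the 4-bromophenyl member's is the lower by 1.3 kcal/mol.

Between electronic energy and free energy the two barriers move by +10.5 kcal/mol (the 4-bromophenyl member) and +10.4 kcal/mol (the cyclopropyl member); with its sign, as the cyclopropyl member's barrier less the 4-bromophenyl member's, the gap reads +1.4 kcal/mol and then +1.3 kcal/mol: a move of 0.1 kcal/mol.

For the 250 pairs counted in this class, which 226 reactions make up, the sizes of the moves have these medians: 9.8 kcal/mol for a barrier, 0.5 kcal/mol for a gap; for eight of ten gaps the move is 0.9 kcal/mol or less; of the 136 pairs whose gap is called in electronic energy, the order in free energy is the same in 110, the reverse in none and too close to call in 26; this pair is one of those counted.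

Turning to a further pair of the class, carry the gap over from electronic energy to free energy unchanged and allow 0.9 kcal/mol, which covers eight cases of ten; the barriers themselves move at least twice as far: 9.8 kcal/mol in the median against 0.5 kcal/mol; what is counted is what the change of the kind of energy does to a pair's gap, not the error of the harmonic treatment.

Here the gap moves by 0.1 kcal/mol, which is within the allowance of 0.9 kcal/mol; and the order stands: the lower barrier is the 4-bromophenyl member's in electronic energy and in free energy.

How often such an estimate holds was counted on some computed cases of the class; for further cases it may hold less often.

With the geometries unchanged, a better level, ωB97M-V/def2-TZVP, gives electronic barriers of 24.7 kcal/mol for the 4-bromophenyl member and 25.5 kcal/mol for the cyclopropyl member.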